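Which bonds have to be made and broken in `[H]/[N:2]=[C:3](/C)N.C[NH:9][NH:5]C>>C/[N:9]=[N:5]\C.C[CH:3](N)[NH2:2]`? Reading the two sides against each other, C3-H9 and N2-H5 form, while H9-N9 and H5-N5 break. N9-N5 rises to a double bond, and C3-N2 drops to a single bond. One molecule hands two hydrogens to the other: N9 and N5, each bearing a methyl group, give up H9 and H5, and the partner takes them up at C3, which bears a methyl group and an amino group, and at N2.

At the saddle point the reacting atoms form a ring of six atoms: C3, N2, H5, N5, N9 and H9. Nothing in the drawing says how high that saddle point lies. What has to be known before a barrier is quoted? To begin with, where the structures come from. The saddle point and the minima on both sides were optimised at B3LYP-D3(BJ)/def2-SVP. The other levels, B3LYP/def2-SVP, M06-2X/def2-TZVP and ωB97M-V/def2-TZVP, are single points on those geometries. So the open questions are plain ones. How far does the barrier differ from level to level on these same structures, and in which direction? And what happens to the reaction energy? Energies are given in electronic energy at B3LYP-D3(BJ)/def2-SVP in the gas phase, unless something else is named, and a barrier is counted from the separated molecules.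

Take the differences before the barriers. What does the dispersion term do at this saddle point? At B3LYP-D3(BJ)/def2-SVP, in electronic energy, the D3(BJ) dispersion term lowers the barrier, counted from the separated molecules, by 6.9 kcal/mol. The structures now stay as they are and the level is exchanged. Going from B3LYP-D3(BJ)/def2-SVP to M06-2X/def2-TZVP//B3LYP-D3(BJ)/def2-SVP, in electronic energy in the gas phase, raises the barrier, counted from the separated molecules, by 13.2 kcal/mol. The same question goes to the remaining level, and going from B3LYP-D3(BJ)/def2-SVP to ωB97M-V/def2-TZVP//B3LYP-D3(BJ)/def2-SVP, in electronic energy in the gas phase, raises the barrier, counted from the separated molecules, by 14.5 kcal/mol.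

Those are differences, and a sceptic also asks for the barriers themselves, in the same sequence. For the structures as optimised, the calculation has a barrier in electronic energy above the separated molecules at B3LYP-D3(BJ)/def2-SVP in the gas phase that comes to 40.4 kcal/mol. The single point with the dispersion term left out brings a barrier in electronic energy above the separated molecules at B3LYP/def2-SVP//B3LYP-D3(BJ)/def2-SVP in the gas phase that comes to 47.3 kcal/mol. Next stands a barrier in electronic energy above the separated molecules at M06-2X/def2-TZVP//B3LYP-D3(BJ)/def2-SVP in the gas phase that comes to 53.6 kcal/mol. The remaining single point yields a barrier in electronic energy above the separated molecules at ωB97M-V/def2-TZVP//B3LYP-D3(BJ)/def2-SVP in the gas phase that comes to 54.9 kcal/mol.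

A barrier describes the saddle point alone. How do the separate molecules on the right stand against those on the left? Again the question has to be put level by level. For the optimised structures there is a reaction energy of 16.2 kcal/mol in electronic energy between the separate, relaxed molecules of the two sides at B3LYP-D3(BJ)/def2-SVP in the gas phase. With the dispersion term left out, the calculation has a reaction energy of 16.6 kcal/mol in electronic energy between the separate, relaxed molecules of the two sides at B3LYP/def2-SVP//B3LYP-D3(BJ)/def2-SVP in the gas phase. Next comes a reaction energy of 13.8 kcal/mol in electronic energy between the separate, relaxed molecules of the two sides at M06-2X/def2-TZVP//B3LYP-D3(BJ)/def2-SVP in the gas phase. The remaining single point brings a reaction energy of 13.4 kcal/mol in electronic energy between the separate, relaxed molecules of the two sides at ωB97M-V/def2-TZVP//B3LYP-D3(BJ)/def2-SVP in the gas phase.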